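`FC(F)(F)[C:5]1=[CH:4][C@@H:2](F)[O:7]1>>FC(F)(F)[C:5](/[CH:4]=[CH:2]/F)=[O:7]`

`FC(F)(F)[C:5]1=[CH:4][C@@H:2](C2CC2)[O:7]1>>FC(F)(F)[C:5](/[CH:4]=[CH:2]/C1CC1)=[O:7]`

Each of the two reactions drawn here, read from left to right, is a four-electron ring opening of a 2H-oxete.

What stays the same in both reactions is the ring and all that it carries, with one exception. Each reactant is a four-membered ring of one oxygen atom and three carbon atoms, with one carbon-carbon double bond. Going round the ring, O7 is bonded to C2 and to C5, C5 is doubly bonded to C4, and C4 is singly bonded to C2. In both members C5 carries a trifluoromethyl group, C4 carries one hydrogen, and C2 carries one hydrogen and the group that varies.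

The ring opens as O7-C2 breaks. O7-C5 rises to a double bond, C4-C2 rises to a double bond, and C5-C4 drops to a single bond.

The changed group stands directly on a reacting atom, C2, at one end of the breaking bond. In the fluoro member it is a fluorine atom; in the cyclopropyl member it is a three-membered carbon ring, attached through one of its carbons.

Each product is an open-chain enone. C5 is now a ketone carbon bearing the trifluoromethyl group, and C2 keeps its fluorine atom or cyclopropyl ring, drawn trans to C5 across the carbon-carbon double bond.

The energies in both media rest on the geometries optimised in the gas phase; two barriers that lie 1.0 kcal/mol or less apart count as too close to call; the kind of energy and the level stay the same throughout: electronic energy, at B3LYP-D3(BJ)/def2-SVP; the two barriers have one kind of zero: the reactant at its lowest located minimum.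

The fluoro member's barrier stands at 17.7 kcal/mol and the cyclopropyl member's at 17.5 kcal/mol in the gas phase; with 0.2 kcal/mol between the two, the barriers are too close to call.

For the fluoro member the barrier in a conductor-like polarizable continuum model of acetonitrile is 16.9 kcal/mol, for the cyclopropyl member it is 14.7 kcal/mol; the cyclopropyl member's is the lower by 2.2 kcal/mol.

The fluoro member's barrier moves by -0.8 kcal/mol from the gas phase to the conductor-like model of acetonitrile, the cyclopropyl member's by -2.8 kcal/mol; the cyclopropyl member's barrier less the fluoro member's makes a gap of -0.2 kcal/mol before the change and of -2.2 kcal/mol after, a move of 2.0 kcal/mol.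

Over 368 counted pairs, made of 264 reactions of this class, a gap moves by 0.4 kcal/mol in the median where a barrier moves by 1.8 kcal/mol (sizes alone), and by 0.9 kcal/mol or less in eight pairs of ten; 296 of the pairs have a gap that is called in the gas phase: in the conductor-like model of acetonitrile the order is kept in 287 of these, turned round in none and too close to call in 9; this pair is among those counted.

Turning to a further pair of the class, the gap in the gas phase carries over to the conductor-like model of acetonitrile as it is, within 0.9 kcal/mol in eight cases of ten; the barriers themselves move at least twice as far: 1.8 kcal/mol in the median against 0.4 kcal/mol; the 0.9 kcal/mol comes from the spread of the gaps' moves and holds nothing of the error of the continuum model.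

This pair's gap moves by 2.0 kcal/mol, beyond the 0.9 kcal/mol that eight of ten keep; too close to call in the gas phase, the pair's order is called in the conductor-like model of acetonitrile: the cyclopropyl member has the lower barrier.

How often such an estimate holds was counted on some computed cases of the class; for further cases it may hold less often.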